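`[H]/[N:9]=[CH:3]\O.C[NH:2][CH:6]=O`

First thought of the forecaster on seeing the two reactants: this would be a four-centre exchange and it should be hard. The forecaster reasoned that N2-C6 is an amide bond stiffened by delocalisation of the nitrogen lone pair into the carbonyl group. Stretching it should therefore cost a great deal before any new bond pays back. The forecaster argued that joining C6 to C3 pairs two carbonyl-type carbons and would bring no donor-acceptor advantage. The forecaster judged that the nitrogen-nitrogen link would be intrinsically weak through repulsion between the lone pairs on adjacent nitrogens. The forecaster concluded that the product should lie above the reactants and that the transition state should therefore look like the product. For the geometry it expected a strongly stretched amide bond, and it expected a nitrogen-nitrogen bond largely made. For the barrier it expected a very high value of the kind it associated with forbidden four-centre exchanges of strong single bonds.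

Now the structures themselves, for my own bookkeeping. The reactants are `[H]/[N:9]=[CH:3]\O` and `C[NH:2][CH:6]=O`, and the product is the single molecule `C[NH:2][NH:9][C@@H:3](O)[CH:6]=O`. Read off the drawings: C6-C3 forms, N2-N9 forms, N2-C6 breaks, and C3-N9 drops to a single bond. The four reacting atoms C6, C3, N9 and N2 make a ring of four atoms at the transition state. The methyl group sits on N2, the hydroxyl group on C3, and C6 keeps its carbonyl oxygen on both sides.

Geometry next. The saddle point shows lengths of 1.75 Å for C6-C3 and 1.98 Å for N2-N9 and 1.57 Å for N2-C6 at the transition state.

How much bonding goes with those distances? A note on definitions: by bond order is meant the Wiberg bond order in the IAO basis, by charge the IAO charge, at B3LYP-D3(BJ)/def2-SVP on the data set's geometries. The calculation gives C6-C3 with a bond order of 0.61 at the transition state, N2-N9 with a bond order of 0.49 and N2-C6 with a bond order of 0.82. The former double bond appears as C3-N9 with a bond order of 1.23. On how far each has come: C6-C3 has made 64% of its change in bond order, and N2-N9 has made 49% of its change in bond order. For the amide bond, N2-C6 has made 35% of its change in bond order. On the carbon-carbon bond against the other two: at the transition state, N2-N9 is less advanced than C6-C3, and at the transition state, N2-C6 is less advanced than C6-C3. As an average, the three forming and breaking bonds have made 49% of their change in bond order on average at the transition state.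

Charges on the ring atoms, to keep with the picture: the calculation gives 0.25 e on C6, -0.25 e on N2 and -0.28 e on N9. The remaining ring atom carries 0.11 e on C3.

Then the energies. Convention for what comes next: the level is B3LYP-D3/TZVP in the gas phase and the energies are given in electronic energy, unless something else is named; a barrier is counted from the separate reactants, each as the data set optimised it on its own. The saddle point and the energies, at B3LYP-D3/TZVP, come from the RGD1 data set, which assigned the saddle point to this reaction with a trained classifier and reports no path followed from it at a DFT level; ours, on the data set's geometries, are the bond orders and charges, at B3LYP-D3(BJ)/def2-SVP. The calculation gives a barrier in electronic energy at B3LYP-D3/TZVP in the gas phase (above the separate reactants, each as the data set optimised it on its own) that comes to 81.4 kcal/mol. Between the two sides it gives a 29.4 kcal/mol reaction energy in electronic energy at B3LYP-D3/TZVP in the gas phase (between the molecules of the two sides, each as the data set optimised it on its own). For the way back it gives a reverse barrier in electronic energy at B3LYP-D3/TZVP in the gas phase (above the product as the data set optimised it on its own) that comes to 52.0 kcal/mol.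

Now item by item. On the barrier: the blind forecast of 58.0 kcal/mol for the barrier in electronic energy at B3LYP-D3/TZVP in the gas phase (above the separate reactants, each as the data set optimised it on its own) lies 23.4 kcal/mol under the calculated value. On the nitrogen-nitrogen distance: the blind forecast of 1.85 Å for N2-N9 at the transition state is 0.13 Å shorter than the calculated value and counts as a hit. On the amide bond: the forecast of 2.05 Å for N2-C6 is 0.48 Å longer than the calculated value. On the position of the saddle point: the blind forecast that the transition state would be late does not hold: the saddle point is central.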